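`C[N+:6](C(O)O)([O-:4])[CH3:1]`

The bonds to sort out are C1-O4, which has to be made, and C1-N6, which has to be broken, in this reaction: `C[N+:6](C(O)O)([O-:4])[CH3:1]>>C[N:6](C(O)O)[O:4][CH3:1]`. The steps of one class all share one pattern of changing bonds between the same elements; in this step a carbon-oxygen bond forms and a carbon-nitrogen bond breaks; the members are steps that start from one molecule, taken from a public data set and computed anew. Membership goes by the changing bonds and by which of them share an atom, not by what else the molecule bears; the largest member has 10 non-hydrogen atoms.

The reactant is one overall neutral molecule with two formal charges on neighbouring atoms: N6 carries the plus, O4 the minus. N6 is a four-connected nitrogen. Its partners are O4, the methyl carbon C1, a second methyl group, and a carbon bearing two hydroxyl groups and one hydrogen. The two methyl groups on N6 are alike as drawn, and the labels pick out C1 as the one that changes partner. O4 has N6 as its only neighbour, and C1 has three hydrogens and N6. The reacting atoms are therefore just three: C1, its present partner N6, and the neighbouring O4 that receives it. Neither molecule contains a ring.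

The product carries no formal charges. What is new in it is the C1-O4 bond: O4 now bears a methyl group, and N6 is a neutral three-connected nitrogen.

Geometries from B3LYP-D3(BJ)/def2-SVP; on them electronic energies in the gas phase, barriers from the minimum at the reactant end of the path. At B3LYP-D3(BJ)/def2-SVP this step's barrier is 58.0 kcal/mol, at ωB97M-V/def2-TZVP 60.5 kcal/mol: a move by +2.5 kcal/mol. Of its class 145 steps are computed alike: for them that move has a median of +0.6 kcal/mol, and eight of ten lie between -2.4 kcal/mol and +2.8 kcal/mol: this step lies inside that span. A median move of +0.6 kcal/mol is less than the scatter around it: the allowance counts for more than the median; what carries over to a next step computed alike is the barrier at B3LYP-D3(BJ)/def2-SVP plus the class's median, with an allowance of 3.0 kcal/mol, as an estimate of the barrier at ωB97M-V/def2-TZVP: in the class itself that held for eight of ten or more of the steps. If nothing is added, this step's barrier at B3LYP-D3(BJ)/def2-SVP is 2.5 kcal/mol off the one at ωB97M-V/def2-TZVP; adding the median gives 58.6 kcal/mol and leaves 1.9 kcal/mol: within the allowance. This step belongs to the 145 steps counted.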